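Bonds to make and break in `[CH:7]#[N+:3][NH-:8].c1ccc([C:1](C2CC2)=[O:9])cc1>>c1ccc([C@:1]2(C3CC3)[NH:8][N:3]=[CH:7][O:9]2)cc1`: C7-O9 forms, N8-C1 forms, and the drawing cuts no bond outright. O9-C1 drops to a single bond as the carbonyl group gives up its double bond. C7-N3 is drawn triple on the left and double on the right. Reading the left partner end to end: C7 carries one hydrogen, N3 carries the formal plus charge, and N8 carries the formal minus charge and one hydrogen. In the other partner, C1 holds a phenyl ring, a cyclopropyl ring and O9. On the right, C1, N8, N3, C7 and O9 make a five-membered ring, both formal charges are gone, and C1 still holds its phenyl and cyclopropyl rings.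

The step drawn here, read from left to right, is a 1,3-dipolar cycloaddition of a nitrile imine to a carbonyl group.

At the saddle point the reacting atoms form a ring of five atoms. That saddle point and the minima on both sides were optimised at B3LYP-D3(BJ)/def2-SVP, and every other level in these notes is a single point on those geometries. Open questions for later me: how high is the barrier at the geometry's own level? What number does each other level give for this one saddle point? What reaction energy belongs to each level? How far does each barrier sit from the one at the geometry's own level?

Here the level is B3LYP-D3(BJ)/def2-SVP in the gas phase, energies are told in electronic energy and a barrier is measured from the separated molecules, save where something else is named. The step has a 7.8 kcal/mol barrier in electronic energy above the separated molecules at B3LYP-D3(BJ)/def2-SVP in the gas phase. Swapping the basis set alone, the calculation has a 10.6 kcal/mol barrier in electronic energy above the separated molecules at B3LYP-D3(BJ)/def2-TZVP//B3LYP-D3(BJ)/def2-SVP in the gas phase. Swapping the functional and keeping the basis set of the geometry brings a 7.2 kcal/mol barrier in electronic energy above the separated molecules at PBE0-D3(BJ)/def2-SVP//B3LYP-D3(BJ)/def2-SVP in the gas phase. With both swapped, the step has a 9.6 kcal/mol barrier in electronic energy above the separated molecules at PBE0-D3(BJ)/def2-TZVP//B3LYP-D3(BJ)/def2-SVP in the gas phase. A third functional on the original basis set gives a 9.9 kcal/mol barrier in electronic energy above the separated molecules at ωB97X-D/def2-SVP//B3LYP-D3(BJ)/def2-SVP in the gas phase. The final entry is a 10.1 kcal/mol barrier in electronic energy above the separated molecules at M06-2X/6-311+G(d,p)//B3LYP-D3(BJ)/def2-SVP in the gas phase.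

Now the product end of the step, keeping the levels in that order. The geometry's own level has a -44.2 kcal/mol reaction energy in electronic energy between the separate, relaxed molecules of the two sides at B3LYP-D3(BJ)/def2-SVP in the gas phase. The next two entries are a -39.0 kcal/mol reaction energy in electronic energy between the separate, relaxed molecules of the two sides at B3LYP-D3(BJ)/def2-TZVP//B3LYP-D3(BJ)/def2-SVP in the gas phase and a -52.2 kcal/mol reaction energy in electronic energy between the separate, relaxed molecules of the two sides at PBE0-D3(BJ)/def2-SVP//B3LYP-D3(BJ)/def2-SVP in the gas phase. After those stand a -48.9 kcal/mol reaction energy in electronic energy between the separate, relaxed molecules of the two sides at PBE0-D3(BJ)/def2-TZVP//B3LYP-D3(BJ)/def2-SVP in the gas phase and a -52.4 kcal/mol reaction energy in electronic energy between the separate, relaxed molecules of the two sides at ωB97X-D/def2-SVP//B3LYP-D3(BJ)/def2-SVP in the gas phase. The row closes with a -51.4 kcal/mol reaction energy in electronic energy between the separate, relaxed molecules of the two sides at M06-2X/6-311+G(d,p)//B3LYP-D3(BJ)/def2-SVP in the gas phase.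

Back to the barrier for the shifts, one level at a time, in the order used above. For the basis-set swap, set against B3LYP-D3(BJ)/def2-SVP, B3LYP-D3(BJ)/def2-TZVP//B3LYP-D3(BJ)/def2-SVP raises the barrier, counted from the separated molecules, by 2.8 kcal/mol; both barriers are in electronic energy in the gas phase. For the swap of functional, set against B3LYP-D3(BJ)/def2-SVP, PBE0-D3(BJ)/def2-SVP//B3LYP-D3(BJ)/def2-SVP moves the barrier, counted from the separated molecules, by 0.6 kcal/mol: the two values count as about the same; both barriers are in electronic energy in the gas phase. With both swapped, set against B3LYP-D3(BJ)/def2-SVP, PBE0-D3(BJ)/def2-TZVP//B3LYP-D3(BJ)/def2-SVP raises the barrier, counted from the separated molecules, by 1.8 kcal/mol; both barriers are in electronic energy in the gas phase. For the third functional, set against B3LYP-D3(BJ)/def2-SVP, ωB97X-D/def2-SVP//B3LYP-D3(BJ)/def2-SVP raises the barrier, counted from the separated molecules, by 2.1 kcal/mol; both barriers are in electronic energy in the gas phase. Finally, set against B3LYP-D3(BJ)/def2-SVP, M06-2X/6-311+G(d,p)//B3LYP-D3(BJ)/def2-SVP raises the barrier, counted from the separated molecules, by 2.3 kcal/mol; both barriers are in electronic energy in the gas phase.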